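At the reactant end of the path stands the open chain `CO/[CH:2]=[CH:1]/COC/[CH:7]=[CH:6]/[CH:8]=[CH2:5]`, with no bond yet changed. It holds two unsaturated parts joined by a tether of a methylene group, an ether oxygen and a second methylene group. One part is the four-carbon unit C7, C6, C8, C5, drawn with double bonds between C7 and C6 and between C8 and C5. The other is the alkene of C1 and C2, in which C2 bears a methoxy group and C1 bears the tether. The product `CO[C@H:2]1[CH2:5][CH:8]=[CH:6][C@@H:7]2COC[C@@H:1]21` is bicyclic: a six-membered carbocycle shares one edge with a five-membered ring that holds the ether oxygen.

Reading the two drawings side by side gives the list of changes. C5-C2 forms and C7-C1 forms. C8-C6 rises to a double bond, while each of C5-C8, C6-C7 and C2-C1 drops to a single bond. The calculation assigns the transition state the cis shape.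

The drawings leave several things open. Do the two new bonds change together or one after the other? Where on the path does the transition state lie, and how long are the two new bonds there? How high is the barrier?

Two conventions are needed for what comes next. For the electronic structure, by bond order is meant the Wiberg bond order in the IAO basis, by charge the IAO charge. For the energies, barriers are counted from the minimum at the reactant end of the path; unless something else is named they are given in electronic energy, in the gas phase, at B3LYP-D3(BJ)/def2-SVP.

The order of events can be taken up at once: along the path C7-C1 and C5-C2 change together.

The place to look next is the top of the profile, and there the two carbon-carbon contacts that close the carbocycle are the quantities of interest. In the computed profile, at 46% of the stretch of the path in which the bonds change the electronic energy at B3LYP-D3(BJ)/def2-SVP in the gas phase is 25.0 kcal/mol above the minimum at the reactant end of the path, with C5-C2 at 2.24 Å (bond order 0.36), C7-C1 at 2.20 Å (0.38). As for its location, the transition state comes at 46% of the stretch of the path in which the bonds change. For the step the calculation finds a 25.0 kcal/mol barrier in electronic energy above the minimum at the reactant end of the path at B3LYP-D3(BJ)/def2-SVP in the gas phase. A single-point evaluation on the same geometry returns a 30.0 kcal/mol barrier in electronic energy above the minimum at the reactant end of the path at ωB97M-V/def2-TZVP//B3LYP-D3(BJ)/def2-SVP in the gas phase.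

Beyond the saddle point the same two contacts remain the thing to watch. How do they stand close to the product end of the stretch, and where does the energy lie there? Near the end of the computed path, at 99% of the stretch of the path in which the bonds change the electronic energy at B3LYP-D3(BJ)/def2-SVP in the gas phase is 18.2 kcal/mol below the minimum at the reactant end of the path, with C5-C2 at 1.65 Å (bond order 0.93), C7-C1 at 1.68 Å (0.92).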